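I look at what the forecaster looked at: `CC([C@H]1ON=C(C1)CNC(=O)/C(=N/O[CH2:7]C)C#N)(C)C.[N:4]1(C(=O)c2c(C1=O)cccc2)[O:2]>>CC(C)([C@H]1ON=C(CNC(=O)/C(=N/O[CH:7]C)C#N)C1)C.O=C1c2ccccc2C([N:4]1[OH:2])=O`. The forecaster thought of an oxygen-centred radical that would take a hydrogen from C7 and leave a carbon radical next to oxygen. The forecaster was given the structures, the bonds that change, the method and the questions, but no number. The reaction is a hydrogen atom transfer to the phthalimide N-oxyl radical.

I read the drawing myself. C7 is the methylene carbon of the ethyl group on the oxime oxygen. H7 sits on C7 in the substrate and on O2 in the product. C7-H7 breaks and H7-O2 forms. Two questions stand before me: how high, and how long are those two bonds at the saddle point?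

Now the forecaster's case, one step at a time. The forecaster judged the phthalimide oxyl a fairly weak abstractor. It reasoned that the stabilised oxyl and the electron-withdrawing imide would keep the new oxygen-hydrogen bond unusually weak, but it was mistaken about the imide, which makes that bond stronger than in an ordinary hydroxylamine. The lone pair on the neighbouring oxygen should weaken the bond at C7 somewhat and stabilise the carbon radical. The forecaster thought that this donation would be poorer than in a simple dialkyl ether, with a cyano group and an amide carbonyl on the oxime carbon. It reasoned that this electron-poor oxime ether would offer the electrophilic oxyl less polar help. It concluded that the step would run uphill and that the barrier would be higher than for simple ethers.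

The forecaster expected a somewhat late saddle point, since the step should run uphill. It expected C7-H7 to be stretched well beyond its normal length. It expected H7-O2 to be fairly short, and it reasoned that the oxygen side should be shorter than the carbon side.

I commit to nothing further and turn to energies: counting starts at the complex of both partners, in gas-phase electronic energy. OrbMol v2 (a neural network potential) produced both energies and geometries. The potential was trained to match ωB97M-V with def2-TZVPD. A small network trained on related steps at the potential's target DFT level corrected each electronic energy.

This step carries an energy change of 18.2 kcal/mol, between the two end minima, where the products lie together as one complex. The climb to the saddle point comes out as a 28.0 kcal/mol barrier. The blind guess of 17.0 kcal/mol for the barrier proved 11.0 kcal/mol too low. Only one starting arrangement and conformer of the partners was followed.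

Geometry next. N4 carries O2 in the phthalimide oxyl, and I set three pictures side by side: an N4-O2 distance of 1.25 Å at the reactant end of the path, an N4-O2 distance of 1.33 Å in the transition state and an N4-O2 distance of 1.36 Å at the product end.

Now the bond that breaks. The reactant has a C7-H7 length of 1.09 Å at the path's start, and the saddle point has C7-H7 of length 1.33 Å at the saddle. The guess of 1.31 Å for C7-H7 was 0.02 Å too short.

One bond remains, the one that forms. The product has an H7-O2 separation of 0.98 Å at the path's end, and the saddle point has H7-O2 of length 1.21 Å at the transition state. The forecast of 1.19 Å for H7-O2 proved 0.02 Å too short. The electronic energies contain no zero-point energy, and a hydrogen moves in this step. The drawing leaves out a hydrogen bond from a hydrogen on nitrogen that stays on its atom to a carbonyl oxygen (two bonds from N4), present at the saddle point and at the end.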